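`CO[C:8](=[CH2:9])[C:2](OC)=[CH2:6].FC[CH:4]=[O:7]`

A methoxy group sits on each inner carbon of the diene, C8 and C2, while its ends, C9 and C6, are bare methylene carbons. The aldehyde carries a fluoromethyl group on its carbonyl carbon C4, and O7 is its oxygen. The step is drawn as `CO[C:8](=[CH2:9])[C:2](OC)=[CH2:6].FC[CH:4]=[O:7]>>CO[C:8]1=[C:2](OC)[CH2:6][O:7][C@@H:4](CF)[CH2:9]1`. The step drawn here, read from left to right, is a hetero-Diels-Alder reaction of a diene with a heterodienophile. The new bond C9-C4 and the new bond C6-O7 close a ring of six atoms in the drawn product. C4-O7 drops to a single bond, C9-C8 drops to a single bond, C2-C6 drops to a single bond, and C8-C2 rises to a double bond. The transition state is endo, and its reacting atoms form a ring of six.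

The forecaster reasoned that the strong carbon-oxygen pi bond would make the aldehyde a poor partner. It expected the methoxy groups to raise the donor orbital of the diene. The fluoromethyl group should lower the acceptor orbital of the aldehyde. The forecaster concluded that these two aids would temper the cost of the carbonyl partner. The forecaster reasoned that two pi bonds would be traded for two sigma bonds. It expected additions to a carbonyl group to give back less energy than additions to an alkene, and it expected a downhill step.

The level is ωB97M-V/def2-TZVP//B3LYP-D3(BJ)/def2-SVP in the gas phase, the energies are given in electronic energy and a barrier is counted from the separated molecules, unless something else is named. For the climb to the saddle point, the calculation arrives at a barrier that comes to 24.1 kcal/mol above the separated molecules, in electronic energy at ωB97M-V/def2-TZVP//B3LYP-D3(BJ)/def2-SVP in the gas phase. The blind forecast of 22.0 kcal/mol for the barrier in electronic energy above the separated molecules at ωB97M-V/def2-TZVP//B3LYP-D3(BJ)/def2-SVP in the gas phase turned out 2.1 kcal/mol too low.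

The same saddle point can be quoted at other levels. Side by side, on the geometries optimised at B3LYP-D3(BJ)/def2-SVP, the saddle point's and those of the minima on both sides, the barrier in electronic energy above the separated molecules in the gas phase comes to 16.8 kcal/mol at B3LYP-D3(BJ)/def2-SVP, 20.6 kcal/mol at M06-2X/6-31G(d), 21.9 kcal/mol at ωB97X-D/6-311+G(d,p), 23.9 kcal/mol at ωB97X-D/def2-TZVP and 24.1 kcal/mol at ωB97M-V/def2-TZVP. With B3LYP-D3(BJ)/def2-SVP as the reference, M06-2X/6-31G(d)//B3LYP-D3(BJ)/def2-SVP gives a barrier, counted from the separated molecules, that is 3.8 kcal/mol higher, in electronic energy in the gas phase. In the same comparison, with B3LYP-D3(BJ)/def2-SVP as the reference, ωB97X-D/6-311+G(d,p)//B3LYP-D3(BJ)/def2-SVP gives a barrier, counted from the separated molecules, that is 5.1 kcal/mol higher, in electronic energy in the gas phase. Finally, with B3LYP-D3(BJ)/def2-SVP as the reference, ωB97X-D/def2-TZVP//B3LYP-D3(BJ)/def2-SVP gives a barrier, counted from the separated molecules, that is 7.1 kcal/mol higher, in electronic energy in the gas phase.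

The step leads to the ring product. The calculation reaches a -21.8 kcal/mol reaction energy between the separate, relaxed molecules of the two sides, in electronic energy at ωB97M-V/def2-TZVP//B3LYP-D3(BJ)/def2-SVP in the gas phase. Turning to the energy of the whole step, the blind forecast of -22.0 kcal/mol for the reaction energy in electronic energy between the separate, relaxed molecules of the two sides at ωB97M-V/def2-TZVP//B3LYP-D3(BJ)/def2-SVP in the gas phase turned out 0.2 kcal/mol too low, which counts as a hit. The path has a -16.9 kcal/mol reaction energy between the minima at the two ends of the path, in electronic energy at ωB97M-V/def2-TZVP//B3LYP-D3(BJ)/def2-SVP in the gas phase. The geometry's own level has a -16.7 kcal/mol reaction energy between the minima at the two ends of the path, in electronic energy at B3LYP-D3(BJ)/def2-SVP in the gas phase.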